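What does it take to push `[CH2:1]=[NH+:6][CH-:2]C` into `C[C@H:8]1[CH2:7]O1` to make `CC1NCCOC1C`, and what does the transition state look like?

The forecaster thought that the chain of C1, N6 and C2 would insert itself into the three-membered ring with both ends bonding in one event. Before going on, read the drawing with me. C1 ends up joined to C7, and C2 ends up joined to C8. C8-C7 breaks, and the oxygen stays bonded to both C7 and C8. Count round the product and you find six ring atoms: C2, N6, C1, C7, the oxygen and C8.

Now back to the forecaster's reasoning. The forecaster reasoned that this carbon-carbon bond would be an unusual one to open, since the carbon-oxygen bond of an epoxide should be weaker and more polar. It argued that the chain would also have to reach across the small ring to both carbons on one side while that bond stretched. The forecaster expected a barrier well above that of a normal cycloaddition of this chain to a polarised pi bond. It guessed a length at the transition state for C7-C1 and another for C8-C7. It concluded that making and breaking would be comparably advanced, so the transition state should sit centrally on the path.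

With that in mind, let us go through the calculation one question at a time, beginning with the names of the players. Partner A is `[CH2:1]=[NH+:6][CH-:2]C`, which bears C1, C2 and N6, and partner B is `C[C@H:8]1[CH2:7]O1`, which bears C7 and C8. The path runs in one stage. Height is the natural place to begin. Energies are given in electronic energy at ωB97M-V/def2-TZVP//B3LYP-D3(BJ)/def2-SVP in the gas phase, unless something else is named, and a barrier is counted from the separated molecules. For this step, keeping the structures of the saddle point and of the minima on both sides as B3LYP-D3(BJ)/def2-SVP gave them, the barrier in electronic energy above the separated molecules in the gas phase is 43.3 kcal/mol at B3LYP-D3(BJ)/def2-SVP, 48.8 kcal/mol at M06-2X/def2-TZVP and 48.0 kcal/mol at ωB97M-V/def2-TZVP. The blind forecast of 48.0 kcal/mol for the barrier in electronic energy above the separated molecules at ωB97M-V/def2-TZVP//B3LYP-D3(BJ)/def2-SVP in the gas phase was exactly right, which counts as a hit.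

Next, ask where that energy goes. Each partner pays to be deformed into its saddle-point shape, and the deformed pair then interact. The electronic distortion energy of partner A at B3LYP-D3(BJ)/def2-SVP in the gas phase, 17.3 kcal/mol, is smaller than that of partner B, 40.9 kcal/mol. Between the pair stands an electronic interaction energy of -14.9 kcal/mol between the two distorted partners at the transition state at B3LYP-D3(BJ)/def2-SVP in the gas phase.

Which way does electron density move as the partners meet? Begin with the frontier orbitals. The two levels to compare are the HOMO of partner A at -4.0 eV at B3LYP-D3(BJ)/def2-SVP and the LUMO of partner B at 1.8 eV at B3LYP-D3(BJ)/def2-SVP. The gap from the HOMO of partner A to the LUMO of partner B at B3LYP-D3(BJ)/def2-SVP, 5.8 eV, is smaller than the gap from the HOMO of partner B to the LUMO of partner A at B3LYP-D3(BJ)/def2-SVP, 7.6 eV. For charges and bonds we need a convention: charges are IAO charges and bond orders are Wiberg bond orders in the IAO basis, at B3LYP-D3(BJ)/def2-SVP. Partner A has given up 0.16 e of charge at the transition state, and partner B has taken up 0.16 e of charge at the transition state. Within partner A, the path opens with -0.40 e on C1 at the reactant end of the path and arrives at -0.24 e on C1 at the transition state. At the other end of the chain, the same two points give -0.20 e on C2 at the reactant end of the path and -0.10 e on C2 at the transition state.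

Now take the geometry slowly, one bond at a time, starting with the ring bond of the epoxide. It opens with C8-C7 measuring 1.47 Å at the reactant end of the path, and the saddle point has C8-C7 measuring 1.81 Å at the transition state. The forecast of 2.05 Å for C8-C7 was 0.24 Å too long.

Turn to the new bond at the unsubstituted end of the epoxide. Its final form is C7-C1 measuring 1.55 Å at the product end of the path, and the saddle point has C7-C1 measuring 2.15 Å at the transition state. The forecast of 2.25 Å for C7-C1 was 0.10 Å too long, which counts as a hit.

The remaining new bond, between the two carbons that bear methyl groups, stands at C8-C2 measuring 2.44 Å, on its way to C8-C2 measuring 1.55 Å at the product end of the path.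

Lengths alone leave one question open: how far has each bond travelled? The saddle point carries a bond order of 0.31 for C8-C2 at the transition state, a bond order of 0.42 for C7-C1 and a bond order of 0.58 for C8-C7. The two bonds from the chain's ends to nitrogen stand at a bond order of 1.30 for C2-N6 and a bond order of 1.26 for C1-N6. Measured between the ends of the path, C8-C2 has made 32% of its change in bond order. C7-C1 has made 42% of its change in bond order, and C8-C7 has made 42% of its change in bond order. At the transition state, C7-C1 and C8-C7 are about equally far along. On average the three forming and breaking bonds stand at 39% of their change in bond order at the transition state. As for where the saddle point stands along the path, the blind forecast that the transition state would be central does not hold: this is an early transition state.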